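`C=[CH:5][NH:2][C:8](C)(C)[NH2:4]`

Ring to keep in mind: four reacting atoms at the saddle point, C5, N2, C8 and N4, in the step drawn as `C=[CH:5][NH:2][C:8](C)(C)[NH2:4]>>C[C:8](C)=[NH:2].C=[CH:5][NH2:4]`. The bonds that change in this step: a carbon-nitrogen bond forms, two carbon-nitrogen bonds break and a carbon-nitrogen single bond becomes a double bond; the members of its class, steps that start from one molecule, drawn from a public data set and recomputed here, share this pattern. Membership goes by the changing bonds and by which of them share an atom, not by what else the molecule bears; the largest member has 10 non-hydrogen atoms.

Now the drawing, atom by atom. The reactant `C=[CH:5][NH:2][C:8](C)(C)[NH2:4]` is one neutral molecule, and C8 is its centre, with four heavy neighbours: two methyl groups, N2 and N4. N4 is a primary amino group, two hydrogens on it, with C8 as its one heavy neighbour. N2 is a secondary amine nitrogen with one hydrogen, and it links C8 to C5. C5 is the inner carbon of a vinyl group, bearing one hydrogen and double-bonded to a terminal methylene carbon. Both nitrogens sit on C8, and N2 alone connects that centre to the vinyl group.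

One molecule gives two here. C8-N4 breaks and N2-C5 breaks. N4-C5 forms, which gives `C=[CH:5][NH2:4]`, with the amino group N4 now on the vinyl carbon C5. C8-N2 rises to a double bond, which gives `C[C:8](C)=[NH:2]`, the imine of acetone, where C8 bears its two methyl groups and N2 its one hydrogen.

The two barriers are taken from the minimum at the reactant end of the path; one level serves throughout, B3LYP-D3(BJ)/def2-SVP, for geometries and harmonic frequencies too; free energies are for an ideal gas at 1 atm, 298.15 K; in this class one molecule passes through the saddle point. To reach a free energy of activation the electronic barrier is corrected for zero-point energy, for thermal enthalpy and, through minus the temperature times its change, for entropy. This step's barrier is 70.8 kcal/mol in electronic energy and 70.5 kcal/mol in free energy: a correction of -0.3 kcal/mol. Among 156 steps of this class the correction runs from -3.6 kcal/mol to -0.6 kcal/mol in four cases of five, with -1.9 kcal/mol as its median; the step told here lies over that range. With only the electronic barrier of a further step in hand: take off 1.9 kcal/mol, keep 1.7 kcal/mol as margin; at least four of five counted steps lay inside. Here: 70.8 kcal/mol less 1.9 kcal/mol leaves 68.9 kcal/mol, against 70.5 kcal/mol computed: 1.6 kcal/mol apart, inside the margin; the margin is the longer of that range's two sides from the median, so a step beyond the end nearer the median can still lie inside it.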